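Look at what sits on the reacting atoms in `N#CC[N:3]=[N+:6]=[N-:4].C1C[CH:1]=[C:2](C2OCCO2)C1>>N#CC[N:3]1[N:6]=[N:4][C@:2]2(C3OCCO3)CCC[C@H:1]12`. N3, the azide end that carries a substituent, holds a methylene group, and you see that this methylene bears the cyano group. N4 is the far end of the azide, with its formal negative charge, and N6 stands between them with its formal positive charge. Now the other partner. C1 carries one hydrogen, and C2 carries a five-membered ring with two oxygens in it, joined through the carbon between those oxygens. C1 and C2 are both members of a five-membered carbon ring. What must change? N3-C1 forms and N4-C2 forms, so a new five-membered ring closes through C1, C2, N4, N6 and N3. C1-C2 drops to a single bond, and N3-N6 drops to a single bond. As drawn, from left to right, this step is a 1,3-dipolar cycloaddition of an azide to an alkene.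

At the saddle point the reacting atoms form a ring of five atoms. That saddle point and the minima on both sides were optimised at B3LYP-D3(BJ)/def2-SVP, and every other level in this case is a single point on those structures. So what does each of those levels do to the barrier? How high is the barrier at each one? And what becomes of the reaction energy?

Note the setting, unless another is named: electronic energy, B3LYP-D3(BJ)/def2-SVP, the gas phase, with a barrier measured from the separated molecules.

Take the shifts in turn. Your first stop keeps the basis set of the optimisation: with B3LYP-D3(BJ)/def2-SVP as the reference, PBE0-D3(BJ)/def2-SVP//B3LYP-D3(BJ)/def2-SVP moves the barrier, counted from the separated molecules, by no more than 0.7 kcal/mol, in electronic energy in the gas phase: the two values count as about the same. Now keep that functional and change the basis set: with B3LYP-D3(BJ)/def2-SVP as the reference, PBE0-D3(BJ)/def2-TZVP//B3LYP-D3(BJ)/def2-SVP gives a barrier, counted from the separated molecules, that is 4.7 kcal/mol higher, in electronic energy in the gas phase. The third stop has a new functional and a new basis set: with B3LYP-D3(BJ)/def2-SVP as the reference, ωB97X-D/6-311+G(d,p)//B3LYP-D3(BJ)/def2-SVP gives a barrier, counted from the separated molecules, that is 5.7 kcal/mol higher, in electronic energy in the gas phase. Keep that functional and take the basis set of the optimisation: with B3LYP-D3(BJ)/def2-SVP as the reference, ωB97X-D/def2-SVP//B3LYP-D3(BJ)/def2-SVP gives a barrier, counted from the separated molecules, that is 4.5 kcal/mol higher, in electronic energy in the gas phase. The last stop uses that functional again, with one further basis set: with B3LYP-D3(BJ)/def2-SVP as the reference, ωB97X-D/def2-TZVP//B3LYP-D3(BJ)/def2-SVP gives a barrier, counted from the separated molecules, that is 9.3 kcal/mol higher, in electronic energy in the gas phase.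

And the barriers themselves, in that order, with the optimisation level at the head? One set of structures, the saddle point and the minima on both sides as optimised at B3LYP-D3(BJ)/def2-SVP, gives a barrier in electronic energy above the separated molecules in the gas phase of 8.7 kcal/mol at B3LYP-D3(BJ)/def2-SVP, 9.4 kcal/mol at PBE0-D3(BJ)/def2-SVP, 13.4 kcal/mol at PBE0-D3(BJ)/def2-TZVP, 14.4 kcal/mol at ωB97X-D/6-311+G(d,p), 13.2 kcal/mol at ωB97X-D/def2-SVP and 18.0 kcal/mol at ωB97X-D/def2-TZVP.

Now the reaction energies, in the order you have just seen. The optimisation level yields a -37.6 kcal/mol reaction energy between the separate, relaxed molecules of the two sides, in electronic energy at B3LYP-D3(BJ)/def2-SVP in the gas phase. The first single point comes out with a -44.8 kcal/mol reaction energy between the separate, relaxed molecules of the two sides, in electronic energy at PBE0-D3(BJ)/def2-SVP//B3LYP-D3(BJ)/def2-SVP in the gas phase. The second comes out with a -38.0 kcal/mol reaction energy between the separate, relaxed molecules of the two sides, in electronic energy at PBE0-D3(BJ)/def2-TZVP//B3LYP-D3(BJ)/def2-SVP in the gas phase. The third brings a -40.6 kcal/mol reaction energy between the separate, relaxed molecules of the two sides, in electronic energy at ωB97X-D/6-311+G(d,p)//B3LYP-D3(BJ)/def2-SVP in the gas phase. The fourth brings a -44.3 kcal/mol reaction energy between the separate, relaxed molecules of the two sides, in electronic energy at ωB97X-D/def2-SVP//B3LYP-D3(BJ)/def2-SVP in the gas phase. The fifth brings a -36.2 kcal/mol reaction energy between the separate, relaxed molecules of the two sides, in electronic energy at ωB97X-D/def2-TZVP//B3LYP-D3(BJ)/def2-SVP in the gas phase.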